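`C[C:6](=O)[C:7](C)(C)/[C:5](O)=[CH:9]\C>>C[C:6](=O)[C@H:9](C)[C:5](O)=[C:7](C)C` The reactant as drawn is an enol whose hydroxyl-bearing carbon is joined on one side to a quaternary carbon with two methyl groups and an acetyl group, and on the other, by a double bond, to a carbon with one methyl group and one hydrogen. The acetyl group changes its place: C6-C9 forms and C7-C6 breaks, within a ring of four reacting atoms.

The IAO charges on the labelled atoms, at B3LYP-D3(BJ)/def2-SVP, in e, each at the reactant end of the path, at the transition state and at the product end: C6 0.39, 0.35, 0.39; C7 -0.02, -0.09, -0.07; C5 0.17, 0.28, 0.18; C9 -0.20, -0.24, -0.16. C5 is the enol carbon that bears the hydroxyl group, and it lies between the carbon that the acetyl group leaves and the carbon that receives it; at the transition state C5 is more positive than at the reactant end of the path, by 0.11 e, and than at the product end, by 0.10 e. Signs left aside, there is more charge on the labelled atoms at the transition state than at the reactant end of the path or at the product end.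

The Wiberg bond orders (IAO basis, at B3LYP-D3(BJ)/def2-SVP) of the bonds that change, again at the reactant end of the path, the transition state and the product end: C6-C9 0.02, 0.43, 0.95; C7-C6 0.92, 0.44, 0.01; C7-C5 0.96, 1.19, 1.75; C5-C9 1.80, 1.22, 0.97. C6 is the carbonyl carbon of the acetyl group, and both C6-C9 and C7-C6 end at it; the bonds that form or break have come about equally far at the transition state: between 44% and 54% of their change in bond order. The synchronicity at the transition state is 0.90: it is counted only over the bonds that form or break (C6-C9 and C7-C6), not over those that only change their order, and 1 would mean that all of them have gone through the same share of their change in bond order. The two carbon-carbon bonds of the enol that end at C5 change places in the drawing: C7-C5 rises to a double bond and C5-C9 drops to a single bond. Added up over the changing bonds that end at one atom, the Wiberg orders at the reactant end of the path, at the transition state and at the product end come to: C5 (C7-C5 and C5-C9): 2.76, 2.41, 2.72, lowest at the transition state. Of every 100 labelled carbon and hydrogen atoms, in the steps computed for this set as this one was, that have two or more changing bonds and are more positive at the transition state than at either end of the path, the sum of these bonds' orders is lowest at the transition state, by 0.10 or more against both ends, in 84, neither lowest nor highest by that much in 15, and highest in 1; C5 is one of the 84 with the lowest sum at the transition state. For the passage of the acetyl group from C7 to C9 the calculation gives a barrier in electronic energy above the minimum at the reactant end of the path at ωB97M-V/def2-TZVP//B3LYP-D3(BJ)/def2-SVP in the gas phase that comes to 54.4 kcal/mol.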